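Student: What changes in this four-membered ring when it opens, and where do its atoms end up?

Tutor: Take the drawing as it stands, `C[Si](C)(C)O[C:2]1=[CH:9][C:4](=O)[CH2:3]1>>C[Si](C)(C)O[C:2]([CH:9]=[C:4]=O)=[CH2:3]`, and begin with the groups. C2 carries a trimethylsilyloxy group, joined through its oxygen. Beside C2 in the ring stand C9, with one hydrogen, and C3, a methylene carbon with two hydrogens. C4 carries the carbonyl oxygen and is bonded to both C9 and C3.

As drawn, from left to right, this step is an electrocyclic ring opening of a cyclobutenone to a vinylketene.

On the left stands a neutral ring of four carbons, C2, C9, C4 and C3, with its carbon-carbon double bond between C2 and C9. On the right stands an open chain. The bond that is gone on the product side is C4-C3: it breaks, and the two carbons it joined are no longer neighbours. No bond appears between atoms that were unconnected in the ring. The remaining changes are changes of drawn order. C4-C9 rises to a double bond, which gives C4 a double bond on each side, one to C9 and one to its oxygen. C2-C3 rises to a double bond, and C3 becomes a methylene end of the chain. C9-C2 drops to a single bond.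

A reaction energy is the difference between the reactant and the product, each at its lowest located minimum; both levels are run on one set of geometries, from B3LYP-D3(BJ)/def2-SVP; all energies are electronic energies in the gas phase. The reaction energy of this step is 0.6 kcal/mol at B3LYP-D3(BJ)/def2-SVP, -1.3 kcal/mol at B3LYP-D3(BJ)/def2-TZVP; that is a shift of -1.9 kcal/mol; the reaction energy's sign turns between the two levels. For this class (919 counted steps), the shift has its median at -1.8 kcal/mol; -2.9 kcal/mol to -0.7 kcal/mol holds eight of ten; this step is among those counted and lies inside that span. Given a further step of the class, take 1.8 kcal/mol off the value at B3LYP-D3(BJ)/def2-SVP, and the result estimates that step's reaction energy at B3LYP-D3(BJ)/def2-TZVP, with a margin of 1.1 kcal/mol, as far as that span reaches from the median; what the margin covers is the shift's spread among the counted steps, not the error of either level. Applied to this step, the rule turns 0.6 kcal/mol into -1.2 kcal/mol (less 1.8 kcal/mol); at B3LYP-D3(BJ)/def2-TZVP the calculation gives -1.3 kcal/mol; the difference, 0.1 kcal/mol, is inside the margin. For steps of this kind the more reliable ωB97M-V/def2-TZVP puts the reaction energy about 4 kcal/mol higher than B3LYP-D3(BJ)/def2-TZVP does, which would make it about +3 kcal/mol for this step. In electronic energy the step is therefore uphill, not downhill.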